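Problem: for the fragmentation `C[C:7]1(C)[CH:2]([C-:9]=[NH2+:1])[CH:8]1N>>C[C:7](C)=[CH:8]N.[C:9]([NH2:1])#[CH:2]`, how high is the barrier, and is the transition state early, central or late? The answer is wanted in the following convention. The RGD1 data set gives the saddle point and the energies: electronic energies at B3LYP-D3/TZVP in the gas phase, each side as the set optimised it, each molecule on its own. Ours, on the set's geometries, are the bond orders (Wiberg, IAO basis) and the IAO charges, at B3LYP-D3(BJ)/def2-SVP. The set assigned the saddle point to this reaction with a trained classifier, and it reports no path followed from it at a DFT level.

Solution. The reactant `C[C:7]1(C)[CH:8](N)[CH:2]1[C-:9]=[NH2+:1]` is a cyclopropane made of C2, C7 and C8. C7 bears two methyl groups, C8 bears an amino group, and C2 bears the carbon C9, which is drawn with a negative formal charge and a double bond to the positively charged N1. The products are `C[C:7](C)=[CH:8]N` and `[CH:2]#[C:9][NH2:1]`. Two bonds break, C7-C2 and C8-C2, and both of them are ring bonds at C2. C7-C8 rises to a double bond. C2 and C9 are drawn with a triple bond in the second product, and C9-N1 drops to a single bond.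

How high should the climb be? The forecaster reasoned that the nitrogen on C9 stabilises the divalent carbon and makes it a poorer acceptor for the ring bonds, which it thought would raise the barrier. It reasoned that the amino group on C8 and the methyl groups on C7 weaken the ring bonds and should pull the barrier back.

How stretched should the two ring bonds be? The forecaster argued that the amino group on C8 would stabilise C8 as its bond to C2 stretches, so it expected C8-C2 to be the longer of the two. It expected C7-C2 to be only moderately stretched.

For the climb the calculation gives a barrier above the reactant that comes to 25.1 kcal/mol. On that height, the blind forecast of 27.0 kcal/mol for the barrier came out 1.9 kcal/mol too high, which counts as a hit. The balance between the two sides is a reaction energy that comes to 0.1 kcal/mol. The way back has a reverse barrier above the separate products that comes to 25.0 kcal/mol.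

The geometry of the saddle point shows C7-C2 at 1.87 Å and C8-C2 at 2.38 Å at the transition state. The forecast of 1.75 Å for C7-C2 came out 0.12 Å too short, which counts as a hit. For the other ring bond, the forecast of 2.30 Å for C8-C2 came out 0.08 Å too short, which counts as a hit.

How far has each bond changed there? In terms of bond order, C7-C2 has made 42% of its change in bond order, and C8-C2 has made 82% of its change in bond order. Over the pair, the two breaking bonds have made 62% of their change in bond order on average. As to the position, the saddle point is late.

In short: a barrier of 25.1 kcal/mol above the reactant at B3LYP-D3/TZVP; a late transition state.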